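Shown `COC(=O)[N-:9][N+:2](C)=[CH2:8].COC(=O)[CH:5]=[CH2:1]>>COC(=O)[N:9]1[N:2](C)[CH2:8][C@H:5](C(=O)OC)[CH2:1]1`, the forecaster reasoned that the negatively charged nitrogen N9 would be the most nucleophilic site of the dipole. The step drawn here, read from left to right, is a 1,3-dipolar cycloaddition of an azomethine imine to an alkene. Partner A is `[CH2:8]=[N+:2](C)[N-:9]C(=O)OC`, which bears N2, C8 and N9, and partner B is `[CH2:1]=[CH:5]C(=O)OC`, which bears C1 and C5.

On the drawing, N9 carries the methoxycarbonyl group, N2 carries the methyl group, and C8 is the methylene end of partner A. In partner B, C5 carries the ester group and C1 is the unsubstituted end of the double bond. C8-C5 and N9-C1 are the new bonds. The product is a five-membered ring. The exo transition state, with the ester carbonyl on C5 s-trans to the C5-C1 double bond, is the one at issue here.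

The forecaster reasoned that the ester group on C5 would pull density out of the double bond. It expected C1 to be the most electrophilic site of partner B as a result. The forecaster reasoned that N9-C1 should be clearly shorter than C8-C5 at the transition state. It expected C8-C5 to stay long because C8 would be less polarised and C5 would be the substituted carbon. The forecaster assumed that the reaction would rely on the dipole donating into partner B. It thought that the acyl group on N9 would weaken that donation and would raise the barrier somewhat. The forecaster concluded that the transition state would be early, with both forming bonds still long and the ring only partly assembled.

Now to the calculation, starting with the course of the reaction. The path runs in one stage. The optimised saddle point has C8-C5 measuring 2.43 Å at the transition state. The forecast of 2.45 Å for C8-C5 came out 0.02 Å too long, which counts as a hit. The second new bond shows N9-C1 measuring 2.12 Å. The forecast of 2.15 Å for N9-C1 came out 0.03 Å too long, which counts as a hit. In the finished ring the calculation has C8-C5 measuring 1.56 Å at the product end of the path and N9-C1 measuring 1.47 Å.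

A length alone tells a chemist only part of the story, so bond orders come next. The charges are IAO charges and the bond orders are of Wiberg's kind, in the IAO basis, at B3LYP-D3(BJ)/def2-SVP. The new bonds stand at a C8-C5 bond order of 0.25 at the transition state and an N9-C1 bond order of 0.35. Each of C8-N2 and C5-C1 drops to a single bond in the product. At the saddle point those two show a C8-N2 bond order of 1.47 at the transition state and a C5-C1 bond order of 1.52. C8-C5 has made 24% of its change in bond order, and N9-C1 has made 32% of its change in bond order. On average the two forming bonds stand at 28% of their change in bond order. The structure has a synchronicity of 0.84 at the transition state. The blind forecast that the transition state would be early holds: this is an early transition state.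

That leaves the energies. What follows is electronic energy at ωB97M-V/def2-TZVP on geometries from B3LYP-D3(BJ)/def2-SVP in the gas phase, with each barrier counted from the complex of the two partners, wherever nothing else is named. On the orbital side, the gap from the HOMO of partner B to the LUMO of partner A at B3LYP-D3(BJ)/def2-SVP, 6.0 eV, is larger than the gap from the HOMO of partner A to the LUMO of partner B at B3LYP-D3(BJ)/def2-SVP, 4.6 eV. Bending the two partners into shape has its price: the electronic distortion energy of partner A at B3LYP-D3(BJ)/def2-SVP in the gas phase, 6.8 kcal/mol, and that of partner B, 5.9 kcal/mol, are about the same. Between the bent partners the calculation places an electronic interaction energy of -16.6 kcal/mol between the two distorted partners at the transition state at B3LYP-D3(BJ)/def2-SVP in the gas phase. The whole step comes with a -44.3 kcal/mol reaction energy at ωB97M-V/def2-TZVP//B3LYP-D3(BJ)/def2-SVP in the gas phase, in electronic energy, between the minima at the two ends of the path. The climb to the saddle point comes out as a barrier of 6.4 kcal/mol at ωB97M-V/def2-TZVP//B3LYP-D3(BJ)/def2-SVP in the gas phase, in electronic energy, above the complex of the two partners. The blind forecast of 14.0 kcal/mol for the barrier in electronic energy above the complex of the two partners at ωB97M-V/def2-TZVP//B3LYP-D3(BJ)/def2-SVP in the gas phase came out 7.6 kcal/mol too high.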